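`C[C:4](=O)[CH:3]1[N:7]=[C:6]1C`

Three atoms, C3, C4 and N7, make up the ring in which the bonds change at the saddle point of this step. The reaction is `C[C:4](=O)[CH:3]1[N:7]=[C:6]1C>>C[C:4](=O)[N:7]1[C:6](C)=[CH:3]1`. In the reactant `C[C:4](=O)[CH:3]1[N:7]=[C:6]1C` the acetyl carbon C4 hangs on the ring carbon C3, which is joined to both N7 and C6. In the product `C[C:4](=O)[N:7]1[C:6](C)=[CH:3]1` the same acetyl carbon sits on N7. Reading the two structures against one another gives the bookkeeping. C3-C4 breaks. C4-N7 forms. C6-N7 drops to a single bond. C3-C6 rises to a double bond. The acetyl group thus passes from carbon to the neighbouring nitrogen, and the double bond inside the small ring moves to the other side of C6. The small ring itself keeps its three members throughout.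

The saddle point and the minima on both sides of it were optimised at B3LYP-D3(BJ)/def2-SVP in the gas phase, and every other level discussed below is a single point on those geometries. Two questions are then open. How high is the barrier for this shift of the acetyl group? And how much does that number move when the level is changed while the structures are kept?

A convention is needed at this point: unless something else is named, an energy here is an electronic energy at B3LYP-D3(BJ)/def2-SVP in the gas phase, and a barrier is counted from the minimum at the reactant end of the path. For the migration the calculation gives a barrier of 57.9 kcal/mol in electronic energy above the minimum at the reactant end of the path at B3LYP-D3(BJ)/def2-SVP in the gas phase. For the balance between the two ends it gives a 32.3 kcal/mol reaction energy in electronic energy between the minima at the two ends of the path at B3LYP-D3(BJ)/def2-SVP in the gas phase.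

Turning to the single points in sequence, the calculation yields a barrier of 60.6 kcal/mol in electronic energy above the minimum at the reactant end of the path at M06-2X/def2-TZVP//B3LYP-D3(BJ)/def2-SVP in the gas phase, accompanied by a 31.2 kcal/mol reaction energy in electronic energy between the minima at the two ends of the path at M06-2X/def2-TZVP//B3LYP-D3(BJ)/def2-SVP in the gas phase. Set against the geometry's own level, in electronic energy in the gas phase, the change from B3LYP-D3(BJ)/def2-SVP to M06-2X/def2-TZVP//B3LYP-D3(BJ)/def2-SVP raises the barrier, counted from the minimum at the reactant end of the path, by 2.8 kcal/mol. The remaining level gives a barrier of 57.9 kcal/mol in electronic energy above the minimum at the reactant end of the path at ωB97M-V/def2-TZVP//B3LYP-D3(BJ)/def2-SVP in the gas phase, and beside it stands a 31.9 kcal/mol reaction energy in electronic energy between the minima at the two ends of the path at ωB97M-V/def2-TZVP//B3LYP-D3(BJ)/def2-SVP in the gas phase. Here, in electronic energy in the gas phase, the change from B3LYP-D3(BJ)/def2-SVP to ωB97M-V/def2-TZVP//B3LYP-D3(BJ)/def2-SVP moves the barrier, counted from the minimum at the reactant end of the path, by 0.1 kcal/mol, which counts as about the same.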